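The bonds to be made and broken carry their atom labels in the reaction as drawn: `C[N+:3](C)([C@@H:8](C(=O)C(F)(F)F)[CH3:1])[O-:4]>>O=C(C(F)(F)F)[CH:8]=[CH2:1].C[N:3](C)[OH:4]`. As drawn, from left to right, this step is a Cope elimination. The reactant `[CH3:1][C@H:8](C(=O)C(F)(F)F)[N+:3](C)(C)[O-:4]` is a single neutral molecule, an amine oxide with a formal positive charge on N3 and a formal negative charge on O4. N3 bears two methyl groups, O4 and C8. C8 is a stereocentre, and its four substituents are N3, C1, one hydrogen and the carbonyl carbon of a ketone whose other side is a trifluoromethyl group. C1 is a methyl carbon, and H1 is one of its three hydrogens. O4 and H1 belong to the same molecule and are joined through the chain of N3, C8 and C1. Three labelled changes connect this chain to the products. H1-O4 forms, while H1-C1 breaks and C8-N3 breaks. C1-C8 rises to a double bond. The nitrogen-oxygen bond is drawn single on both sides, and the ketone and its trifluoromethyl group are drawn unchanged. The single reactant molecule therefore gives two product molecules. The carbon fragment appears as `[CH2:1]=[CH:8]C(=O)C(F)(F)F`, in which C1 is a methylene end and C8 bears one hydrogen and the carbonyl carbon, with the stereocentre gone. The nitrogen fragment appears as dimethylhydroxylamine, `C[N:3](C)[OH:4]`, in which N3 bears two methyl groups and O4, and O4 bears the former H1 as the hydrogen of a hydroxyl group. Neither N3 nor O4 carries a formal charge in this product. Counted from the reactant at its lowest located minimum; in this class one molecule passes through the saddle point; all at B3LYP-D3(BJ)/def2-SVP in the gas phase, the geometries and harmonic frequencies too. Vibrations keep half a quantum each even at absolute zero: the zero-point energy; its change on the way to the saddle point goes into the barrier. This reaction's barrier: 12.0 kcal/mol in electronic energy, 7.6 kcal/mol with zero-point energy; the correction is -4.4 kcal/mol. 63 reactions counted for the class: a median correction of -4.3 kcal/mol, four in five between -4.8 kcal/mol and -3.5 kcal/mol. A margin of 0.8 kcal/mol around the electronic barrier less 4.3 kcal/mol took in at least four in five of these reactions: keep it for a further reaction. For this reaction the median correction gives 7.7 kcal/mol, the computed barrier 7.6 kcal/mol: a gap of 0.1 kcal/mol, inside the margin. With the geometries unchanged, a better level, ωB97M-V/def2-TZVP, gives this step an electronic barrier of 24.9 kcal/mol.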